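`CC(C)(C)c1ccc[c:8]([O:5][C:1](C)=[S:3])c1`

C8-S3 has to be made and C8-O5 has to be broken in `CC(C)(C)c1ccc[c:8]([O:5][C:1](C)=[S:3])c1>>CC(C)(C)c1ccc[c:8]([S:3][C:1](C)=[O:5])c1`. As drawn, from left to right, this step is a 1,3 shift of an aryl group from oxygen to sulfur in O-aryl thiono compounds.

Read the left side of the drawing atom by atom. C8 is a carbon of a benzene ring, and a tert-butyl group stands on the same ring with one ring carbon between it and C8. O5 joins C8 to C1. C1 carries a methyl group and a double bond to S3, so S3 is bonded to C1 alone and has no bond to the ring. On the right side the two atoms have traded places. S3 now joins C8 to C1, and O5 is bonded to C1 alone, by a double bond. Two further changes come with the move of the aryl group: O5-C1 rises to a double bond and C1-S3 drops to a single bond. The rest of the drawing appears alike on both sides: the ring, the methyl group and the tert-butyl group.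

The path runs in one stage. Two conventions come next, for its energies and its bonds. The level is B3LYP-D3(BJ)/def2-SVP in the gas phase, the energies are given in electronic energy and a barrier is counted from the minimum at the reactant end of the path, unless something else is named. Bond orders are Wiberg bond orders in the IAO basis and charges are IAO charges.

The atoms to watch are S3 and O5, each taken from C8. How far from C8 do they stand on the way up? 26% of the way along the stretch of the path in which the bonds change, the electronic energy at B3LYP-D3(BJ)/def2-SVP in the gas phase lies 33.4 kcal/mol above the minimum at the reactant end of the path; C8-S3 measures 2.44 Å (bond order 0.22), C8-O5 measures 1.66 Å (0.73).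

As drawn, C1 is bonded to both O5 and S3 on both sides of the reaction, and C8 is the atom that changes its partner. How high is the barrier for that change? The climb comes out as a 42.1 kcal/mol barrier in electronic energy above the minimum at the reactant end of the path at B3LYP-D3(BJ)/def2-SVP in the gas phase. Right beside it stands a 44.1 kcal/mol barrier in electronic energy above the minimum at the reactant end of the path at ωB97M-V/def2-TZVP//B3LYP-D3(BJ)/def2-SVP in the gas phase.

Where does the transition state lie on the stretch in which C8-S3 and C8-O5 change? 49% of the stretch of the path in which the bonds change lies before the transition state. On the second measure, judged by how far the bond changes have come at the transition state, 54% on average (under 40% early, over 60% late), the transition state is central; the per cent of the stretch says where it lies on the way, which is another measure.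

What do C8-S3 and C8-O5 measure in the middle of that stretch? 50% of the way along the stretch of the path in which the bonds change, the electronic energy at B3LYP-D3(BJ)/def2-SVP in the gas phase lies 42.1 kcal/mol above the minimum at the reactant end of the path; C8-S3 measures 2.30 Å (bond order 0.55), C8-O5 measures 1.90 Å (0.40).

The same two bonds at C8 remain to be followed. What do they show at the close of the stretch? 100% of the way along that stretch, the energy lies at 12.2 kcal/mol; C8-S3 measures 1.97 Å (bond order 0.95), C8-O5 measures 2.31 Å (0.03).

From the point at 100% of that stretch the energy has 23.1 kcal/mol yet to fall to the minimum at the product end of the path. For the whole step the calculation gives a -10.9 kcal/mol reaction energy in electronic energy between the minima at the two ends of the path at B3LYP-D3(BJ)/def2-SVP in the gas phase.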